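At the reactant end of the path, before any bond has started to change, the whole system is one neutral molecule, and the step as drawn runs `CS[C@H]1C[C@@:5]2(C)[N:3]=[N:1][C@@H:6]1[N:8]=[N:2]2>>CS[C@H]1C[C:5](C)=[N:3][N:1]=[CH:6]1.[N:8]#[N:2]`. As drawn, from left to right, this step is a retro-Diels-Alder loss of dinitrogen from the bicyclic adduct of an azine and an alkene.

Start with the skeleton of the reactant, `CS[C@H]1C[C@:5]2(C)[N:2]=[N:8][C@H:6]1[N:1]=[N:3]2`. C5 and C6 are its two bridgeheads, and three bridges of two atoms each join them. One bridge is the pair N3 and N1, joined by a double bond, with N3 attached to C5 and N1 attached to C6. The second is the pair N2 and N8, also joined by a double bond, with N2 attached to C5 and N8 attached to C6. The third is a two-carbon bridge: a methylene carbon attached to C5 and a methine carbon attached to C6. That makes eight ring atoms, four of carbon and four of nitrogen, and any two of the three bridges close a six-membered ring.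

What stands at the reacting atoms? C5 bears a methyl group, and its four bonds go to that methyl carbon, N3, N2 and the methylene carbon. C6 bears one hydrogen, and its other three bonds go to N1, N8 and the methine carbon. The methine carbon next to C6 bears a methylthio group and one hydrogen, which places the sulfur atom one carbon away from C6. The methylene carbon next to C5 bears two hydrogens. The four nitrogen atoms bear no substituents.

Which bonds must change? Two bonds break: C5-N2 and N8-C6. These two cuts release the pair N2 and N8, and N2-N8 becomes the triple bond of dinitrogen, `N#N`. What remains is `CS[C@@H]1[CH:6]=[N:1][N:3]=[C:5](C)C1`, with one six-membered ring made of C5, N3, N1, C6, the methine carbon and the methylene carbon. In this ring, C5-N3 rises to a double bond, C6-N1 rises to a double bond, and N1-N3 drops to a single bond. The two-carbon bridge passes into the new ring with its carbon-carbon bond intact. The methyl group stays on C5, the hydrogen stays on C6, and the carbon with the methylthio group keeps both its substituents and remains the ring neighbour of C6.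

At B3LYP-D3(BJ)/def2-SVP in the gas phase: electronic energies, counted from the minimum at the reactant end of the path; a bond's progress is the share made of its change in Wiberg bond order between the path's two ends. 8.3 kcal/mol is the barrier, -37.1 kcal/mol the reaction energy. The saddle point has C5-N2 at 1.81 Å (bond order 0.56) and N8-C6 at 1.79 Å (bond order 0.59). There the two breaking bonds have come 40% of their way on the mean; in its class, 376 steps computed alike, the median is 39% and eight of ten lie between 36% and 42%: this step lies inside that span. Cut in two at their median reaction energy, -35.3 kcal/mol, these steps stand so: the more downhill half has its saddle points at a median of 38%, the other half at 39%: within a point of each other: in this class the two halves do not part; this step is of the more downhill half. Beside two other classes computed alike, from the most downhill on, each with its median reaction energy and the median of how far the bonds have come at its saddle points: this step's class, 376 steps: -35.3 kcal/mol, 39%; a [2+2] cycloaddition of two ketenes to a cyclobutane-1,3-dione, 37 steps: -27.5 kcal/mol, 39%; a five-centre loss of nitrous acid from a nitroalkane, 46 steps: +17.8 kcal/mol, 61%. In this step's class the bonds have come within 3 points of the class's median in eight of ten or more of the steps: so much to allow for on a next step of the class.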